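`C=CC[C@@H]1C[C@@H:3]2[CH:2]=[N:4][C@@:7]1(C)[N:9]=[N:8]2`

Which groups stand at the reacting atoms? C7 carries a methyl group and is bonded to N4, N9 and the ring carbon that bears the allyl group. C3 carries a hydrogen and is bonded to C2, N8 and a ring methylene group. A double bond joins N8 and N9, and another joins C2 and N4.

Which bonds have to change? C7-N9 and N8-C3 break, and the two nitrogens leave. The products as drawn are `C=CC[C@@H]1C[CH:3]=[CH:2][N:4]=[C:7]1C` and `N#N`. C3-C2 rises to a double bond, C7-N4 rises to a double bond, and C2-N4 drops to a single bond.

What should such a step cost? From the structures one would expect dinitrogen to be an exceptionally good leaving fragment. The forecaster reasoned that the saddle point would already recover much of the stabilisation of the new triple bond. It thought that the methyl group on C7 and the alkyl substitution at C3 would stabilise the developing unsaturation at both carbons. N4 was thought to delocalise the emerging pi system. Some extra cost was expected because two single bonds would have to lengthen at once.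

And what should the step release? The forecaster reasoned that a weak azo bridge and two carbon-nitrogen single bonds would be traded for a nitrogen-nitrogen triple bond and a conjugated carbon-carbon double bond. That exchange should make the step run downhill.

How high is the barrier, then? The level is ωB97M-V/def2-TZVP//B3LYP-D3(BJ)/def2-SVP in the gas phase and the energies are given in electronic energy, unless something else is named; a barrier is counted from the reactant at its lowest located minimum. Computed on this footing, the step has a barrier in electronic energy above the reactant at its lowest located minimum at ωB97M-V/def2-TZVP//B3LYP-D3(BJ)/def2-SVP in the gas phase that comes to 10.1 kcal/mol. The blind forecast of 24.0 kcal/mol for the barrier in electronic energy above the reactant at its lowest located minimum at ωB97M-V/def2-TZVP//B3LYP-D3(BJ)/def2-SVP in the gas phase lies 13.9 kcal/mol over the calculated value.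

What does the whole step release? For the two sides of the reaction, the calculation arrives at a reaction energy in electronic energy between the separate, relaxed molecules of the two sides at ωB97M-V/def2-TZVP//B3LYP-D3(BJ)/def2-SVP in the gas phase that comes to -35.2 kcal/mol. The blind forecast of -42.0 kcal/mol for the reaction energy in electronic energy between the separate, relaxed molecules of the two sides at ωB97M-V/def2-TZVP//B3LYP-D3(BJ)/def2-SVP in the gas phase lies 6.8 kcal/mol under the calculated value.

What remains is the question of what other levels give for the same saddle point. On the geometries optimised at B3LYP-D3(BJ)/def2-SVP, the saddle point's and those of the minima on both sides, the barrier in electronic energy above the reactant at its lowest located minimum in the gas phase comes to 7.2 kcal/mol at B3LYP-D3(BJ)/def2-SVP, 9.1 kcal/mol at M06-2X/6-311+G(d,p), 9.1 kcal/mol at PBE0-D3(BJ)/def2-TZVP, 11.9 kcal/mol at ωB97X-D/def2-SVP and 10.1 kcal/mol at ωB97M-V/def2-TZVP. One shift at a time, in electronic energy in the gas phase, the change from B3LYP-D3(BJ)/def2-SVP to M06-2X/6-311+G(d,p)//B3LYP-D3(BJ)/def2-SVP raises the barrier, counted from the reactant at its lowest located minimum, by 1.9 kcal/mol. Beside it, in electronic energy in the gas phase, the change from B3LYP-D3(BJ)/def2-SVP to PBE0-D3(BJ)/def2-TZVP//B3LYP-D3(BJ)/def2-SVP raises the barrier, counted from the reactant at its lowest located minimum, by 2.0 kcal/mol. Then, in electronic energy in the gas phase, the change from B3LYP-D3(BJ)/def2-SVP to ωB97X-D/def2-SVP//B3LYP-D3(BJ)/def2-SVP raises the barrier, counted from the reactant at its lowest located minimum, by 4.7 kcal/mol.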